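`COc1ccc([C:4](=[O:7])[CH:5]=[C:2]=[O:1])cc1.CO[C:9]#[CH:6]>>COc1ccc(-[c:4]2[o:7][c:9](OC)[cH:6][c:2](=[O:1])[cH:5]2)cc1`

`COc1ccc([C:4](=[O:7])[CH:5]=[C:2]=[O:1])cc1.C[C:9]#[CH:6]>>COc1ccc(-[c:4]2[o:7][c:9](C)[cH:6][c:2](=[O:1])[cH:5]2)cc1`

The pair shown is made of two reactions of a single class: from left to right as drawn, a [4+2] cycloaddition of an alpha-oxoketene with an alkyne to a 4H-pyran-4-one each time.

Both reactions take the same alpha-oxoketene, `COc1ccc([C:4](=[O:7])[CH:5]=[C:2]=[O:1])cc1`, and both end in the same kind of ring. On the left-hand side of the methoxy member stand that ketene and the terminal alkyne `[CH:6]#[C:9]OC`; on the left-hand side of the methyl member stand that ketene and the terminal alkyne `[CH:6]#[C:9]C`. On the right-hand side of each stands one molecule: `COc1ccc(-[c:4]2[cH:5][c:2](=[O:1])[cH:6][c:9](OC)[o:7]2)cc1` for the methoxy member, `COc1ccc(-[c:4]2[cH:5][c:2](=[O:1])[cH:6][c:9](C)[o:7]2)cc1` for the methyl member. Its six-membered ring runs O7, C9, C6, C2, C5, C4, with the aryl ring on C4 and O1 on C2 as the ring carbonyl oxygen.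

The right-hand side has two bonds that the left-hand side lacks, O7-C9 and C2-C6, and these join the two molecules. No connection between two atoms is gone outright. O7-C4 drops to a single bond, C5-C2 drops to a single bond, C4-C5 rises to a double bond, and the triple bond C9-C6 is drawn as a double bond in the ring.

The one group that is changed is the substituent on C9: a methoxy group in the methoxy member, a methyl group in the methyl member. On either side it stands directly on an atom whose bonds change: on the left-hand side on the alkyne carbon C9, on the right-hand side on the ring carbon C9, bonded to O7.

Only the kind of energy changes; level and medium stay B3LYP-D3(BJ)/def2-SVP and the gas phase; both reaction energies are defined alike: the difference between the separate, relaxed molecules of the two sides, with the left-hand side subtracted; the same structures, optimised at B3LYP-D3(BJ)/def2-SVP, are used for both kinds of energy, and the harmonic frequencies come from that level; reaction energies are ranked with their signs, the more negative being the lower, and not ranked at 1.0 kcal/mol or less apart; each free energy is that of ideal gases at 1 atm and 298.15 K; where two molecules become one, the free motion of two is traded for vibration in one, and the entropy so lost puts the reaction energy in free energy above the electronic one. The methoxy member has a reaction energy of -73.9 kcal/mol in electronic energy, the methyl member one of -63.2 kcal/mol; the methoxy member's reaction energy is the lower of the two, by 10.7 kcal/mol. In free energy the methoxy member shows a reaction energy of -54.8 kcal/mol, the methyl member one of -45.1 kcal/mol: a difference of 9.7 kcal/mol, and the methoxy member lies lower. Subtracting the methoxy member's reaction energy from the methyl member's gives the energy of a formal exchange: the methyl member's reaction forwards, the methoxy member's backwards. The shifts from electronic energy to free energy are +19.1 kcal/mol (the methoxy member) and +18.1 kcal/mol (the methyl member); that takes the difference from +10.7 kcal/mol to +9.7 kcal/mol: a change of 1.0 kcal/mol. For this class the count runs over 333 pairs, which draw on 229 reactions: this change of the kind of energy shifts a reaction energy by 18.8 kcal/mol and the difference within a pair by 0.5 kcal/mol, median sizes; in eight pairs out of ten the difference changes by at most 1.1 kcal/mol; for the 217 pairs that can be ranked in electronic energy, the ranking in free energy is the same in 201, reversed in none and too close to call in 16; this pair was itself counted. Looking ahead to the next pair of this class, take the difference in free energy to be its value in electronic energy: within 1.1 kcal/mol of that value eight times out of ten; of the 217 ranked pairs the ranking survives in 201; single reaction energies are shifted at least twice as much, 18.8 kcal/mol against 0.5 kcal/mol in the median; the 1.1 kcal/mol reflects how the differences scatter, not how accurate the harmonic treatment is. For this pair the rule is off by 1.0 kcal/mol, a miss within the 1.1 kcal/mol that covers eight pairs in ten; and the methoxy member keeps the lower reaction energy from electronic energy to free energy.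

How often such an estimate holds was counted on some computed cases of the class; for further cases it may hold less often.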